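Which bonds have to be made and broken in `C[N+:6](=[CH2:3])[C-:9](C(F)(F)F)[C:5](C1CCC1)=[O:4]>>C[N:6]1[CH2:3][O:4][C:5](C2CCC2)=[C:9]1C(F)(F)F`?

The step drawn here, read from left to right, is a ring closure of an acyl azomethine ylide to a 4-oxazoline.

One bond has to be made: C3-O4 forms, joining the methylene carbon to the carbonyl oxygen. No atom leaves its partner, so nothing is broken outright; the change lies in the drawn double bonds. N6-C3 drops to a single bond, C5-O4 drops to a single bond, and C9-C5 rises to a double bond. On the left stands an open chain running from C3 through N6, C9 and C5 to O4. N6 carries a positive formal charge and a methyl group, and C9 carries a negative formal charge and a trifluoromethyl group. C5 bears a cyclobutyl ring beside its oxygen, and C3 bears two hydrogens. On the right stands a molecule with a five-membered ring and no formal charges. C3 now links N6 to O4 in that ring.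

Electronic energies in the gas phase are used throughout; a reaction energy is the difference between the reactant and the product, each at its lowest located minimum; the geometries come from B3LYP-D3(BJ)/def2-SVP and stay the same at both levels. This step's reaction energy reads -16.2 kcal/mol at M06-2X/def2-TZVP and -17.5 kcal/mol at ωB97M-V/def2-TZVP: the reaction energy shifts by -1.3 kcal/mol. In this class, with 55 steps counted, the shift has a median of -1.2 kcal/mol, eight of ten from -1.5 kcal/mol to -0.7 kcal/mol; this step, one of those counted, lies inside that span. Given a further step of the class, the reaction energy at ωB97M-V/def2-TZVP is estimated as the one at M06-2X/def2-TZVP less 1.2 kcal/mol, with a margin of 0.5 kcal/mol, that span's farthest reach from its median; the margin tells how well the one level can stand in for the other in this class, not how accurate either is. This step by the rule: -16.2 kcal/mol less 1.2 kcal/mol comes to -17.4 kcal/mol; the value computed at ωB97M-V/def2-TZVP is -17.5 kcal/mol, 0.1 kcal/mol away, inside the margin; without the median shift the two values lie 1.3 kcal/mol apart.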